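We start with the five-membered ring of `C[C@H:3]1[C:1](=[O:6])[CH2:4][CH:2]=[C:9]1c1ccccc1F`. C3 carries a methyl group and stands next to the carbonyl carbon C1, which bears O6. C9 carries the fluorophenyl ring, with the fluorine ortho on that ring, and C9 is doubly bonded to C2. C4 is a methylene between C2 and C1. Here is the whole step on the board: `C[C@H:3]1[C:1](=[O:6])[CH2:4][CH:2]=[C:9]1c1ccccc1F>>C/[CH:3]=[C:9](\c1ccccc1F)[CH:2]=[CH2:4].[C-:1]#[O+:6]`. The step drawn here, read from left to right, is a cheletropic loss of carbon monoxide from a cyclic ketone to a diene.

Reading the drawing, C3-C1 breaks and C4-C1 breaks. C3-C9 rises to a double bond, C2-C4 rises to a double bond, and C9-C2 drops to a single bond. C1-O6 rises to the triple bond of carbon monoxide.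

How high should this climb be? The forecaster pictured both ring bonds at C1 stretching in one motion through a tight cyclic transition state. It reasoned that the methyl group should stabilise the partial radical or allylic character developing at C3. The forecaster expected the fluorophenyl ring to extend the conjugation of the diene and shave some of the barrier.

And the energy of the whole step? The forecaster reasoned that splitting one molecule into two should cost electronic energy. It thought that two sigma bonds would be traded for two pi bonds and the triple bond of carbon monoxide. Gain of conjugation should work against that cost, and the forecaster expected the reaction to end uphill.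

Time for numbers. What follows is electronic energy at ωB97M-V/def2-TZVP on geometries from B3LYP-D3(BJ)/def2-SVP in the gas phase wherever nothing else is named, with each barrier counted from the reactant at its lowest located minimum. The calculation places the saddle point at a barrier of 55.1 kcal/mol in electronic energy above the reactant at its lowest located minimum at ωB97M-V/def2-TZVP//B3LYP-D3(BJ)/def2-SVP in the gas phase. The blind forecast of 47.0 kcal/mol for the barrier in electronic energy above the reactant at its lowest located minimum at ωB97M-V/def2-TZVP//B3LYP-D3(BJ)/def2-SVP in the gas phase came out 8.1 kcal/mol too low.

Now we walk through the kinds of energy, beginning from that bare electronic value. Zero-point energy is the next rung, where we have a barrier of 52.5 kcal/mol in electronic energy with zero-point energy above the reactant at its lowest located minimum at ωB97M-V/def2-TZVP//B3LYP-D3(BJ)/def2-SVP in the gas phase. The enthalpy of activation is the difference in enthalpy between the saddle point and the reactant, the heat taken up at constant pressure in reaching the top of the pass. That rung carries a barrier of 52.9 kcal/mol in enthalpy above the reactant at its lowest located minimum at ωB97M-V/def2-TZVP//B3LYP-D3(BJ)/def2-SVP in the gas phase. Free energy comes next, and with harmonic vibrations we write down a barrier of 52.1 kcal/mol in free energy (harmonic, 1 atm) above the reactant at its lowest located minimum at ωB97M-V/def2-TZVP//B3LYP-D3(BJ)/def2-SVP in the gas phase. For the correction alone, going from electronic energy to free energy (harmonic, 1 atm) at B3LYP-D3(BJ)/def2-SVP in the gas phase lowers the barrier, counted from the reactant at its lowest located minimum, by 3.0 kcal/mol. We treat the low modes after Grimme and note a barrier of 52.1 kcal/mol in free energy (low modes after Grimme, 1 atm) above the reactant at its lowest located minimum at ωB97M-V/def2-TZVP//B3LYP-D3(BJ)/def2-SVP in the gas phase. We change the standard state on the harmonic line and write a barrier of 52.1 kcal/mol in free energy (harmonic, 1 M) above the reactant at its lowest located minimum at ωB97M-V/def2-TZVP//B3LYP-D3(BJ)/def2-SVP in the gas phase. On the Grimme line the same change brings us to a barrier of 52.1 kcal/mol in free energy (low modes after Grimme, 1 M) above the reactant at its lowest located minimum at ωB97M-V/def2-TZVP//B3LYP-D3(BJ)/def2-SVP in the gas phase.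

Where does the count start? The path has a minimum at its reactant end as a starting point of its own, and from it we read a barrier of 55.1 kcal/mol in electronic energy above the minimum at the reactant end of the path at ωB97M-V/def2-TZVP//B3LYP-D3(BJ)/def2-SVP in the gas phase.

Finally, where does the step lead? Two molecules stand on the right of the arrow. The path gives a reaction energy in electronic energy between the minima at the two ends of the path at ωB97M-V/def2-TZVP//B3LYP-D3(BJ)/def2-SVP in the gas phase that comes to 25.2 kcal/mol. It also gives a reaction energy in electronic energy between the minima at the two ends of the path at B3LYP-D3(BJ)/def2-SVP in the gas phase that comes to 29.6 kcal/mol. The separate molecules give a reaction energy in electronic energy between the separate, relaxed molecules of the two sides at ωB97M-V/def2-TZVP//B3LYP-D3(BJ)/def2-SVP in the gas phase that comes to 25.1 kcal/mol. The blind forecast of 6.0 kcal/mol for the reaction energy in electronic energy between the separate, relaxed molecules of the two sides at ωB97M-V/def2-TZVP//B3LYP-D3(BJ)/def2-SVP in the gas phase came out 19.1 kcal/mol too low.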